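`[c:4]1([n:7]c2sc(nn2[c:1]1[CH:5]=O)C)-[c:9]1[c:3]([O:2]C)cc([N+]([O-])=O)c([cH:8]1)OC`

The part that moves is C9-C4, the single bond tying a benzene ring to a pair of fused five-membered rings: `[c:4]1([n:7]c2sc(nn2[c:1]1[CH:5]=O)C)-[c:9]1[c:3]([O:2]C)cc([N+]([O-])=O)c([cH:8]1)OC`. The motion is a biaryl-type turn through the plane. Next to the axis, C8 bears a hydrogen, C3 bears a methoxy group, N7 is bare and C1 bears an acyl carbon. The benzene ring also carries a nitro group and another methoxy group, and the far five-membered ring carries a methyl group on the carbon between a nitrogen and the sulfur. Energies and structures stem from the neural network potential OrbMol v2.

Working blind from the drawing, the forecaster reasoned that the wider outer angles of the five-membered ring splayed its neighbours away from the bond, making the crowding milder than in a comparable pair of six-membered rings. In the flat form, the forecaster saw the methoxy oxygen on C3 lying by N7, where the missing hydrogen meant no steric clash, only a modest electrostatic penalty from lone pairs repelling each other. On the other edge, the forecaster took H8 running into the formyl group on C1 as the main steric contact, though one softened if the carbonyl oxygen faced the aryl ring and accepted a weak contact from H8. Conjugation between the electron-rich fused ring and the nitro-bearing ring also seemed to the forecaster to favour flatness, which pointed to a moderately twisted start instead of a perpendicular one. Crossing the flat form looked to need only small angle opening at C9 and C4 and slight bending of the formyl group, so the forecaster settled on a low barrier, set by the lone-pair repulsion and the H8 contact together.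

Now the calculation, geometry first. At the top of the barrier C3 faces N7 and C8 faces C1. The twist of one ring against the other reads 3° at the top of the barrier, against about 60° in the starting form and about 60° in the final form, and the torsion C3-C9-C4-C1 measures -176° at the top of the barrier. The guess for the twist at the start, 37°, lay about 23° too narrow. For the labels: O2 is the methoxy oxygen on C3, H5 sits on the formyl carbon attached to C1, and H8 sits on C8. Where C3 passes N7, the nearest approach is O2···N7 at 2.60 Å. Where C8 passes C1, H8···H5 closes to 1.72 Å at the top of the barrier. C9-C4 keeps the value 1.48 Å from start to end, and the angle C8-C9-C4 keeps the value 120° from start to end. The potential approximates ωB97M-V with def2-TZVPD. Next come the energies. Barriers start from the first minimum, as gas-phase electronic energy. Getting across takes an 8.5 kcal/mol barrier. The path began from one starting conformer. The guess for the barrier, 2.5 kcal/mol, was 6.0 kcal/mol too low. The end minus the start comes to 0.0 kcal/mol, and the two count as level. Only this passage was computed, not the one that brings C3 past C1.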